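The question is how high the barrier of `CCOC(=O)/[CH:9]=[CH:2]/C=C(\C)CCC=C(C)C.o1[cH:8][cH:1][cH:4][cH:7]1>>CCOC(=O)[C@H:9]1[C@H:2](/C=C(\C)CCC=C(C)C)[C@@H:8]2O[C@H:7]1[CH:4]=[CH:1]2` stands and how long the two new bonds are at the saddle point.

The forecaster's first thought was that the furan should act as the four-carbon partner, with C9 and C2 of the substrate as the two-carbon partner. The forecaster saw the drawings, the bonds that change, the method and what was asked, but no number. It reasoned that the furan should be a poor diene because it would have to give up the stabilisation of its ring. The forecaster expected the bridged product to cost energy as well. The forecaster argued that one ester group should activate the alkene only weakly. It reasoned that the alkenyl group on C2 would weaken that activation further, because it would raise the acceptor orbital (a mistake, as the added conjugation lowers that orbital) and spread it towards the far end of the chain. The forecaster assumed too that the binding between the associated partners would add to the barrier.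

For the geometry, the forecaster reasoned that a simple acrylate would bond first at its beta carbon, with negative charge building next to the ester group. It judged that the alkenyl group on C2 should partly counteract this. It reasoned that this group would hinder C2 and would stabilise charge or radical character there if C9 bonded first. The forecaster thought that the extended conjugation would reduce the acceptor coefficient at C2. It concluded that the asynchrony should be moderate, with C2-C8 the shorter bond and C9-C7 the longer one.

As drawn, the step is a Diels-Alder reaction. In the reactants C9-C2 is a double bond next to the ester group, and the furan carries the double bonds C8-C1 and C4-C7. In the product C2-C8 and C9-C7 are new bonds; C9-C2, C8-C1 and C4-C7 drop to single bonds, and C1-C4 becomes double.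

The source of both energies and geometries is a neural network potential, OrbMol v2. The potential aims to copy ωB97M-V with def2-TZVPD. Energies and geometries both carry a correction from a small network taught on like steps at the potential's target DFT level. The scale is gas-phase electronic energy, from the two partners' complex. For this step the calculation returns a barrier of 29.0 kcal/mol; the blind guess of 26.0 kcal/mol for the barrier proved 3.0 kcal/mol too low. The step comes with a reaction energy of -1.8 kcal/mol, between the minima at either end. The barrier counts from a single arrangement and conformer of the partners, and a lower one may exist.

GFN2-xTB supplied both the charges and the Wiberg bond orders. The two new bonds show a bond order of 0.39 for C2-C8 in the transition state and a bond order of 0.36 for C9-C7. The alkene of the substrate has a bond order of 1.37 for C9-C2. In the furan ring the computation shows a bond order of 1.30 for C8-C1, a bond order of 1.56 for C1-C4 and a bond order of 1.29 for C4-C7.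

The bridged product has a C2-C8 distance of 1.56 Å at the path's end and a C9-C7 distance of 1.55 Å at the product end. The computed saddle point shows C2-C8 of length 2.07 Å at the transition state; the guess of 2.12 Å for C2-C8 lay 0.05 Å too long. The other new bond there stands at a C9-C7 distance of 2.11 Å in the transition structure; the guess of 2.32 Å for C9-C7 was 0.21 Å too long. The carbonyl group on the alkene lies under the diene (endo), and the other approach is not told here.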